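Begin with what the forecaster could see, and what it could not. It had the structures, the bonds that change, the level and the medium, and it had no number from the calculation. You start from the same place: `FC(F)(F)[C@@H:5]([CH:8]=[CH2:3])[CH2:2][C:9](F)=[CH2:4]>>FC(F)(F)/[CH:5]=[CH:8]/[CH2:3][CH2:4][C:9](F)=[CH2:2]`. The step drawn here, read from left to right, is a Cope rearrangement.

So read the drawing with me. What is joined to what? In the reactant, C5 carries the trifluoromethyl group and is bonded to C8 and to C2. C8 is double-bonded to C3. C2 is bonded to C9, and C9 carries a fluorine and is double-bonded to C4. In the product, the trifluoromethyl group still sits on C5, and C9 still carries its fluorine.

Which bonds have to change? C3-C4 forms and C5-C2 breaks. C8-C5 rises to a double bond, and C2-C9 rises to a double bond. C3-C8 drops to a single bond, and C9-C4 drops to a single bond.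

Now follow the forecaster. It reasoned that the trifluoromethyl group on C5 should weaken the breaking bond slightly. It thought that the fluorine on C9 would disturb the timing a little and leave the height alone. At the saddle point, you would then expect the forming C3-C4 bond to be stretched somewhat further than the breaking C5-C2 bond. The forecaster concluded that the transition state should be central. It reasoned that a concerted six-centre shift should have a barrier near that of the unsubstituted parent. The electron-withdrawing groups were thought to take a small amount off that height.

Turn to the calculation, and first to its terms: the level is B3LYP-D3(BJ)/def2-TZVP//B3LYP-D3(BJ)/def2-SVP in the gas phase, the energies are given in free energy (low modes after Grimme, 1 M) and a barrier is counted from the reactant at its lowest located minimum, unless something else is named. How high is the climb? The calculation gives a 32.3 kcal/mol barrier at B3LYP-D3(BJ)/def2-TZVP//B3LYP-D3(BJ)/def2-SVP in the gas phase, in free energy (low modes after Grimme, 1 M), above the reactant at its lowest located minimum. The blind forecast of 32.0 kcal/mol for the barrier in free energy (low modes after Grimme, 1 M) above the reactant at its lowest located minimum at B3LYP-D3(BJ)/def2-TZVP//B3LYP-D3(BJ)/def2-SVP in the gas phase was 0.3 kcal/mol too low, which counts as a hit. The step as a whole comes with a -1.0 kcal/mol reaction energy at B3LYP-D3(BJ)/def2-TZVP//B3LYP-D3(BJ)/def2-SVP in the gas phase, in free energy (low modes after Grimme, 1 M), between the reactant and the product, each at its lowest located minimum.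

What does the saddle point look like? The reacting atoms form a ring of six atoms, and that ring is a chair: they lie roughly as in the chair form of cyclohexane, not as in its boat form. Take the new bond. The path closes with a C3-C4 distance of 1.54 Å at the product end of the path, and the optimised saddle point has a C3-C4 distance of 2.08 Å at the transition state. The forecast of 2.20 Å for C3-C4 was 0.12 Å too long, which counts as a hit. Now the bond that breaks. The path opens with a C5-C2 distance of 1.55 Å at the reactant end of the path, and the saddle point has a C5-C2 distance of 2.07 Å at the transition state. The forecast of 2.02 Å for C5-C2 was 0.05 Å too short, which counts as a hit. C3-C4 at the transition state, 2.08 Å, and C5-C2, 2.07 Å, are about the same.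

Distances are one measure, and bond orders are another. For these, the charges are IAO charges and the bond orders are of Wiberg's kind, in the IAO basis, at B3LYP-D3(BJ)/def2-SVP. The two bonds in question appear as C3-C4 with a bond order of 0.47 at the transition state and C5-C2 with a bond order of 0.47. On one side of the ring you find C8-C5 with a bond order of 1.40 and C3-C8 with a bond order of 1.45. On the other side you find C2-C9 with a bond order of 1.39 and C9-C4 with a bond order of 1.41.

How far has each bond come? C3-C4 has made 48% of its change in bond order, and C5-C2 has made 51% of its change in bond order. On average the two forming and breaking bonds stand at 49% of their change in bond order, and the calculation has a synchronicity of 0.96 at the transition state. At the transition state, C5-C2 and C3-C4 are about equally far along. The path has a single stage. The blind forecast that the transition state would be central holds: this is a central transition state.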